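Start with the drawing: `CC(C)[C:8](C(C)C)=[C:1]=O.C[C:4]#[CH:9]>>CC(C)[C:8]1(C(C)C)[C:1](=O)[CH:9]=[C:4]1C`. Two isopropyl groups sit on C8 of the ketene, diisopropylketene, and C1 next to it carries the oxygen. The alkyne is propyne: C4 carries a methyl group, and C9, the terminal carbon, carries a hydrogen. The step drawn here, read from left to right, is a [2+2] cycloaddition of a ketene with an alkyne to a cyclobutenone.

The left side is two separate molecules; the right side is one molecule, a ketone with a four-membered ring. Two bonds are new on the product side. C8-C4 forms, joining the ketene's carbon with the isopropyl groups to the alkyne's carbon with the methyl group. C1-C9 forms, joining the ketene's central carbon to the alkyne's terminal carbon. The C8-C1 double bond of the ketene drops to a single bond. The C9-C4 triple bond of the alkyne drops to a double bond, which stands inside the ring. In the product C8 has four carbon neighbours: C1, C4 and the two isopropyl groups.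

Reaction energies are differences between the separate, relaxed molecules of the two sides; the comparison is of electronic energies in the gas phase; one set of geometries, optimised at B3LYP-D3(BJ)/def2-SVP, serves both levels. At B3LYP-D3(BJ)/def2-SVP this step's reaction energy is -45.4 kcal/mol; at ωB97M-V/def2-TZVP it is -43.4 kcal/mol: the reaction energy shifts by +2.0 kcal/mol. Within the class, over 76 counted steps, the shift has its median at +2.2 kcal/mol; +0.3 kcal/mol to +3.5 kcal/mol holds eight of ten; among those counted, this step lies inside that span. As to a further step of the class, the estimate of the reaction energy at ωB97M-V/def2-TZVP is the value at B3LYP-D3(BJ)/def2-SVP plus 2.2 kcal/mol, allowing 1.9 kcal/mol, that span's farthest reach from its median; such a margin covers the move from one level to the other and says nothing of the error left at the second. Applied to this step, the rule turns -45.4 kcal/mol into -43.2 kcal/mol (plus 2.2 kcal/mol); the calculation at ωB97M-V/def2-TZVP has -43.4 kcal/mol, 0.2 kcal/mol away, inside the margin.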